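`O=[N+]([O-])/[CH:3]=[CH:4]/[CH:5]=[CH2:1].C/[CH:6]=[CH:7]/C=O`

Ring to watch: six reacting atoms, C1, C5, C4, C3, C6 and C7, in `O=[N+]([O-])/[CH:3]=[CH:4]/[CH:5]=[CH2:1].C/[CH:6]=[CH:7]/C=O>>C[C@H:6]1[C@@H:3]([N+](=O)[O-])[CH:4]=[CH:5][CH2:1][C@@H:7]1C=O`. The diene is an open chain of four carbons running C3, C4, C5, C1, drawn with a double bond at each end of the chain and a nitro group on C3. C1 is an unsubstituted methylene end, and C4 and C5 carry only hydrogen. The dienophile is crotonaldehyde, a trans alkene: C6 carries a methyl group and C7 carries a formyl group, so each alkene carbon has one substituent and one hydrogen. Two bonds form, C1-C7 and C3-C6, tying the two ends of the diene to the two alkene carbons. C4-C3 drops to a single bond, C1-C5 drops to a single bond, C7-C6 drops to a single bond, and C5-C4 rises to a double bond. The new ring has six carbons; in it C3, C6 and C7 are each a stereocentre holding its nitro, methyl or formyl group, and C1 is a ring methylene. The transition state here is the exo one, with formyl as the reference group, and s-cis at that carbonyl.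

We have computed 36 reactions of this reaction's class ourselves and counted them into a card (a summary in numbers, counted over reactions of one class); as drawn, each of them is a Diels-Alder reaction; they all pair a 1-substituted open-chain diene with an (E)-1,2-disubstituted alkene; for each the path counted is the one that puts the dienophile's carbonyl, cyano or nitro group on its double bond exo (away from the diene's inner carbons) and places the carbon that bears it 1,3 to the diene's substituted carbon on the new ring; each holds 12 to 16 non-hydrogen atoms in all. At ωB97M-V/def2-TZVP//B3LYP-D3(BJ)/def2-SVP in the gas phase, all energies are electronic; a barrier counts from the separated molecules. 18.3 kcal/mol is the card's median barrier, and 15.5 kcal/mol to 21.2 kcal/mol holds eight of ten of its barriers. On its own members, one left out at a time, the card's estimate errs by 1.9 kcal/mol on the mean and stays within two kcal/mol for 58% of them. The estimate for this reaction is 18.2 kcal/mol: the median of the members beside it. The barrier that the calculation finds for this reaction is 18.5 kcal/mol. Among the card's barriers this one lies inside the span that holds eight of ten. The estimate is 0.3 kcal/mol too low; this miss is smaller than the card's mean error, 1.9 kcal/mol. For the two forming bonds the card keeps two counts: one of the shorter and one of the longer in each reaction; at the saddle point, the shorter forming bond (C3-C6 here) measures 2.11 Å to 2.21 Å in eight of ten of the card's reactions, 2.16 Å by the card's estimate and 2.15 Å in the calculation; the longer forming bond (C1-C7 here) measures 2.24 Å to 2.40 Å in eight of ten of the card's reactions, 2.33 Å by the card's estimate and 2.35 Å in the calculation.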